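The cyano member: `C[C:5]1=[CH:8][CH2:3][S:4](=O)(=O)[CH2:10][CH:2]=[C:7]1C#N>>C/[C:5]([CH:8]=[CH2:3])=[C:7](\C#N)[CH:2]=[CH2:10].O=[S:4]=O`

The trifluoroacetyl member: `C[C:5]1=[CH:8][CH2:3][S:4](=O)(=O)[CH2:10][CH:2]=[C:7]1C(=O)C(F)(F)F>>C/[C:5]([CH:8]=[CH2:3])=[C:7](\C(=O)C(F)(F)F)[CH:2]=[CH2:10].O=[S:4]=O`

The two reactions drawn here belong to one class: read from left to right, each is a cheletropic loss of sulfur dioxide from a 2,7-dihydrothiepine 1,1-dioxide to a hexa-1,3,5-triene whose middle double bond is cis along the chain.

One group separates the cyano member from the trifluoroacetyl member: the cyano group on C7 gives way to a trifluoroacetyl group, a carbonyl carbon joined to C7 and carrying a trifluoromethyl group. Each starting molecule is a seven-membered ring holding one sulfur atom, and that sulfur carries two oxygens as a sulfone. Walk round the ring from S4 and you meet the methylene C3, then C8, then C5 with its methyl group, then C7, then C2, then the methylene C10, which closes back onto S4. The ring double bonds are C5-C8 and C2-C7, and C5-C7 is the single bond linking them.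

In both members two bonds break, C3-S4 and C10-S4, and the sulfur leaves with its two oxygens. C3-C8 rises to a double bond, C2-C10 rises to a double bond, and C5-C7 rises to a double bond. C5-C8 drops to a single bond, and C2-C7 drops to a single bond.

The changed group sits on C7, an atom that holds neither breaking bond: C2 stands between C7 and C10, while C5 and C8 stand between C7 and C3.

The products are sulfur dioxide and an open-chain triene with C3 and C10 as its methylene ends, the methyl group on C5 and the changed group on C7.

No lower barrier is named where the two lie within 1.0 kcal/mol; the kind of energy and the level stay the same throughout: electronic energy, at B3LYP-D3(BJ)/def2-SVP; the zero of both barriers is the reactant at its lowest located minimum; the energies in both media rest on the geometries optimised in the gas phase.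

In the gas phase the barrier is 21.3 kcal/mol for the cyano member and 22.5 kcal/mol for the trifluoroacetyl member: the two lie 1.2 kcal/mol apart, and the cyano member has the lower barrier.

For the cyano member the barrier in a conductor-like polarizable continuum model of toluene is 22.0 kcal/mol, for the trifluoroacetyl member it is 23.3 kcal/mol: the two lie 1.3 kcal/mol apart, and the cyano member has the lower barrier.

Set against the gas phase, the conductor-like model of toluene moves the cyano member's barrier by +0.7 kcal/mol and the trifluoroacetyl member's by +0.8 kcal/mol; with its sign, as the trifluoroacetyl member's barrier less the cyano member's, the gap reads +1.2 kcal/mol and then +1.3 kcal/mol: a move of 0.1 kcal/mol.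

For the 128 pairs counted in this class, which 92 reactions make up, 0.7 kcal/mol is the median size of a barrier's move and 0.1 kcal/mol that of a gap's; eight of ten gaps move by 0.3 kcal/mol or less; of the 67 pairs whose gap is called in the gas phase, the order in the conductor-like model of toluene is the same in 61, the reverse in none and too close to call in 6; this pair is one of those counted.

Where a further pair of the class comes in, what the gap is in the gas phase serves as the estimate in the conductor-like model of toluene, and eight of ten stay within 0.3 kcal/mol of that; the barriers themselves move at least twice as far: 0.7 kcal/mol in the median against 0.1 kcal/mol; these numbers are on the change of medium alone, not on how true the continuum model is.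

The gap of this pair moves by 0.1 kcal/mol, which lies within the 0.3 kcal/mol that covers eight cases of ten; the pair's order holds: the cyano member has the lower barrier in the gas phase and in the conductor-like model of toluene.

How often such an estimate holds was counted on some computed cases of the class; for further cases it may hold less often.

Outside that comparison, on the same geometries, the more reliable ωB97M-V/def2-TZVP gives gas-phase barriers of 37.7 kcal/mol for the cyano member and 39.5 kcal/mol for the trifluoroacetyl member.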